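Notes to self on a formyl hydrogen shift. What the forecaster could see: the two drawn structures, the list of bonds that change, and the level and medium that were asked about. What it could not see: any number from the calculation.

The reactant is `[H]/N=C/O[CH:2]=[O:5]` and the product is `[H]/N=C/[O+]=[C-:2][OH:5]`. Reading the drawings, H2 sits on C2 at the start and on O5 at the end. So C2-H2 breaks, O5-H2 forms, and the three atoms C2, O5 and H2 make a ring of three atoms at the transition state. The product is drawn with a formal negative charge on C2 and a formal positive charge on the neighbouring ester oxygen. The imine end of the molecule is drawn the same on both sides.

Now the forecast. The forecaster pictured H2 bridging C2 and O5 in a tight three-membered ring. It reasoned that the pi bond of the carbonyl group would be given up along the way, and it expected this to make the climb costly. The forecaster thought that making a carbene carbon out of a carbonyl carbon would cost energy, and that this cost would push the barrier up further. The forecaster held that the two oxygens flanking C2 should ease the barrier only partly. The forecaster argued that a step this costly should have a transition state looking like the product, so it guessed late. On lengths, it expected H2 close to the midpoint between the two heavy atoms, with a lean toward O5.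

Then the calculation. On geometry, the saddle point comes out with 1.22 Å for O5-H2 and 1.25 Å for C2-H2 at the transition state. For reference, the calculation gives C2-H2 measuring 1.11 Å at the reactant end of the path, and O5-H2 measuring 0.97 Å at the product end of the path. The saddle point has a single imaginary frequency of 1949i cm-1, and the path runs in one stage.

Before any bond orders, a convention: bond orders are Wiberg bond orders in the IAO basis and charges are IAO charges, at B3LYP-D3(BJ)/def2-SVP. The calculation gives C2-H2 with a bond order of 0.52 at the transition state and O5-H2 with a bond order of 0.33. As for progress, on average the two forming and breaking bonds stand at 38% of their change in bond order. The carbonyl bond itself shows up as C2-O5 with a bond order of 1.65. For the migrating hydrogen the calculation gives H2 with a charge of 0.13 e at the reactant end of the path, then H2 with a charge of 0.36 e at the transition state.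

Energies next, and their convention: what follows is electronic energy at ωB97M-V/def2-TZVP on geometries from B3LYP-D3(BJ)/def2-SVP in the gas phase wherever nothing else is named, with each barrier counted from the minimum at the reactant end of the path. The calculation gives a barrier of 80.7 kcal/mol in electronic energy above the minimum at the reactant end of the path at ωB97M-V/def2-TZVP//B3LYP-D3(BJ)/def2-SVP in the gas phase. For the whole step it gives a reaction energy of 44.8 kcal/mol in electronic energy between the minima at the two ends of the path at ωB97M-V/def2-TZVP//B3LYP-D3(BJ)/def2-SVP in the gas phase.

Verdicts, item by item. On the new bond to oxygen: the blind forecast of 1.25 Å for O5-H2 at the transition state came out 0.03 Å too long, which counts as a hit. On the bond to carbon: the forecast of 1.27 Å for C2-H2 came out 0.02 Å too long, which counts as a hit. On the energy: the blind forecast of 68.0 kcal/mol for the barrier in electronic energy above the minimum at the reactant end of the path at ωB97M-V/def2-TZVP//B3LYP-D3(BJ)/def2-SVP in the gas phase came out 12.7 kcal/mol too low. On the position of the saddle point: the blind forecast that the transition state would be late does not hold: the saddle point is early.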